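What has to be made and broken to get from one side to the other in `C/[N:7]=[CH:1]/[C:9](F)=[CH:5]\[O:4][SiH:8](C)C>>C[N:7](/[CH:1]=[C:9](/F)[CH:5]=[O:4])[SiH:8](C)C`?

N7-Si8 is the new bond on the product side, and O4-Si8 is the bond that is lost. As drawn, from left to right, this step is a 1,5-shift of a silyl group from oxygen to nitrogen.

Now take the two molecules one at a time, and read each along its chain. The reactant is an imine joined to a silyl enol ether. N7 bears a methyl group and is double-bonded to C1. C1 bears one hydrogen and has a single bond to C9. C9 bears a fluorine atom and is double-bonded to C5. C5 bears one hydrogen and has a single bond to O4. Si8, attached to O4, bears one hydrogen and two methyl groups.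

The product is an enamine and an aldehyde in one molecule. Along the chain, N7-C1 drops to a single bond, C1-C9 rises to a double bond, C9-C5 drops to a single bond, and C5-O4 rises to a double bond. N7 has three single bonds in the product, to its methyl group, to C1 and to Si8. O4 is the carbonyl oxygen of the aldehyde, and C9, with its fluorine atom, is an alkene carbon of the enamine.

One set of geometries, optimised at B3LYP-D3(BJ)/def2-SVP, serves both levels; electronic energies in the gas phase are used throughout; reaction energies are differences between the reactant and the product, each at its lowest located minimum. This step's reaction energy is 3.1 kcal/mol at M06-2X/def2-TZVP and 2.2 kcal/mol at ωB97M-V/def2-TZVP: a shift of -0.9 kcal/mol. Among the 66 steps counted for this class, the shift has a median of -1.4 kcal/mol, eight of ten from -2.1 kcal/mol to -0.7 kcal/mol; this step, one of those counted, lies inside that span. On a further step of the class, its reaction energy at M06-2X/def2-TZVP less 1.4 kcal/mol stands for the one at ωB97M-V/def2-TZVP, give or take 0.7 kcal/mol (how far the span above reaches from its median); what the margin covers is the shift's spread among the counted steps, not the error of either level. For this step the rule yields 3.1 kcal/mol less 1.4 kcal/mol, that is 1.7 kcal/mol; at ωB97M-V/def2-TZVP the calculation gives 2.2 kcal/mol; the difference, 0.5 kcal/mol, is inside the margin.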